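`C[C:7](=O)[O:5][CH2:2]CN`

Which bonds have to be made and broken, C7-H2 on one side and C2-H2 and C7-O5 on the other, in `C[C:7](=O)[O:5][CH2:2]CN>>NC[CH:2]=[O:5].C[CH:7]=O`, and what becomes of C2-O5? The bonds that change in this step: a carbon-hydrogen bond forms, a carbon-hydrogen bond breaks, a carbon-oxygen bond breaks and a carbon-oxygen single bond becomes a double bond; the members of its class, steps that start from one molecule, drawn from two public data sets and recomputed here, share this pattern. Membership goes by the changing bonds and by which of them share an atom, not by what else the molecule bears; the largest member has 9 non-hydrogen atoms. The reactant is an ester of acetic acid and aminoethanol, a single molecule with the ester group at one end of its chain and a primary amine at the other. C7 is the carbonyl carbon of that ester group: it carries a methyl group and a doubly bonded oxygen, and it is joined to the ester oxygen O5. O5 links C7 to C2, a methylene carbon. C2 bears H2, a second hydrogen and a methylene group that ends in the amine nitrogen. That nitrogen carries two hydrogens, and the drawing shows a formal charge on no atom. C7-H2 forms and C2-H2 breaks in the same step, and C7-O5 breaks as well. C2-O5 rises to a double bond. At the saddle point the reacting atoms C7, O5, C2 and H2 form a ring of four atoms. One molecule gives two. The new double bond makes C2 the aldehyde carbon of aminoacetaldehyde, and the new bond to H2 makes C7 the aldehyde carbon of acetaldehyde, with H2 as its aldehyde hydrogen. Measured from the minimum at the reactant end of the path, the two barriers share one level, B3LYP-D3(BJ)/def2-SVP, which also gave geometries and harmonic frequencies; the gas counts as ideal, 1 atm, 298.15 K; in this class one molecule passes through the saddle point. To reach a free energy of activation the electronic barrier is corrected for zero-point energy, for thermal enthalpy and, through minus the temperature times its change, for entropy. -2.9 kcal/mol: that is the correction of this step, whose barrier is 75.2 kcal/mol in electronic energy and 72.3 kcal/mol in free energy. The class is counted over 63 steps: their median correction is -4.1 kcal/mol, and four in five of them fall between -5.7 kcal/mol and -2.8 kcal/mol; the step told here lies inside that range. To estimate a further step of this class, take 4.1 kcal/mol off its electronic barrier and expect to be within 1.6 kcal/mol, as for at least four in five counted steps. For this step the median correction gives 71.1 kcal/mol, the computed barrier 72.3 kcal/mol: a gap of 1.2 kcal/mol, inside the margin.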